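Exam question: for the step `C[C:6](=O)[C@@H:3](C)[CH2:9]C>>C/[CH:9]=[CH:3]\C.C[CH:6]=O`, how far apart do the barriers from two kinds of calculation lie, does this step go with its class, and what is to be allowed for on a next step of the class?

The reactant `C[C:6](=O)[C@@H:3](C)[CH2:9]C` is a ketone. Its carbonyl carbon C6 bears the oxygen and a methyl group and is bonded to C3. C3 is a stereocentre: it bears a methyl group and one hydrogen and is bonded to C9. C9 is a methylene carbon that bears H9, one further hydrogen and a methyl group. The steps of one class all share one pattern of changing bonds between the same elements; in this step a carbon-hydrogen bond forms, a carbon-carbon bond breaks, a carbon-hydrogen bond breaks and a carbon-carbon single bond becomes a double bond; the members are steps that start from one molecule, taken from two public data sets and computed anew. Membership goes by the changing bonds and by which of them share an atom, not by what else the molecule bears; the largest member has 10 non-hydrogen atoms.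

One molecule gives two. The C9-H9 bond breaks and the C6-H9 bond forms. The C3-C6 bond breaks, and this parts the carbonyl fragment from the carbon chain. The C3-C9 bond rises to a double bond. At the saddle point the reacting atoms C3, C6, H9 and C9 form a ring of four atoms. The products are the butene `C/[CH:9]=[CH:3]\C` and acetaldehyde `C[CH:6]=O`. New in the butene is the C3-C9 double bond, whose carbons each bear one methyl group and one hydrogen, with the two methyl groups drawn cis. New in acetaldehyde is the C6-H9 bond, and C6 now bears the oxygen, a methyl group and the former H9.

Geometries from B3LYP-D3(BJ)/def2-SVP; on them electronic energies in the gas phase, barriers from the minimum at the reactant end of the path. At B3LYP-D3(BJ)/def2-SVP this step's barrier is 79.4 kcal/mol, at ωB97M-V/def2-TZVP 81.7 kcal/mol: a move by +2.3 kcal/mol. Among the 309 steps of its class computed alike the median move is +2.7 kcal/mol; between +0.1 kcal/mol and +5.4 kcal/mol lie eight of ten: this step lies inside that span. For a next step of this class computed alike, add the class's median to its barrier at B3LYP-D3(BJ)/def2-SVP and allow 2.7 kcal/mol either way for the barrier at ωB97M-V/def2-TZVP: in the class itself that held for eight of ten or more of the steps. With nothing added this step's barriers at B3LYP-D3(BJ)/def2-SVP and at ωB97M-V/def2-TZVP lie 2.3 kcal/mol apart; the sum with the median, 82.1 kcal/mol, is 0.4 kcal/mol off, within the allowance. This step is one of the 309 steps counted.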